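The alcohol `[OH:9][CH2:3]C(F)F` carries its hydroxyl group on C3: O9 is bonded to C3, H9 is bonded to O9, and C3 also holds H3, a second hydrogen and a difluoromethyl group. The ketone `[O:4]=[C:7](C(F)F)C1CCC1` has its carbonyl group at C7: O4 is doubly bonded to C7, and C7 also bears a second difluoromethyl group and a cyclobutyl ring. The ring of the ketone counts four carbon atoms. A difluoromethyl group thus stands directly on each of the two reacting carbons, and no atom in either molecule bears a formal charge. The whole reaction is drawn as `FC(F)[CH2:3][OH:9].FC(F)[C:7](C1CCC1)=[O:4]>>FC(F)[CH:3]=[O:9].FC(F)[C@@H:7](C1CCC1)[OH:4]`.

As drawn, from left to right, this step is an uncatalysed transfer of two hydrogens from an alcohol to a carbonyl group.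

Set side by side, the two sides of the drawing show two bonds that form, H3-C7 and H9-O4, and two that break, H3-C3 and O9-H9. H3 passes from carbon to carbon, H9 from oxygen to oxygen. C3-O9 rises to a double bond, so the alcohol becomes an aldehyde; C7-O4 drops to a single bond, so the ketone becomes a secondary alcohol. In the drawn product, C7 bears four different groups: the former H3, the hydroxyl oxygen O4, the difluoromethyl group and the ring. What the drawing leaves open is the height of the climb, the place of the transition state on the way, and the timing of the bond changes against one another.

In what comes next, here the level is B3LYP-D3(BJ)/def2-SVP in the gas phase, energies are told in electronic energy and a barrier is measured from the complex of the two partners, save where something else is named. Throughout, by bond order is meant the Wiberg bond order in the IAO basis. The atoms to follow along the path are H3, between C3 and C7, and H9, between O9 and O4. In the calculation, at 1% of the stretch of the path in which the bonds change, the electronic energy at B3LYP-D3(BJ)/def2-SVP in the gas phase is 9.6 kcal/mol above the complex of the two partners, with H3-C7 at 1.96 Å (bond order 0.04), H9-O4 at 1.67 Å (0.10), H3-C3 at 1.11 Å (0.89), O9-H9 at 0.98 Å (0.77).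

Where does the transition state lie? The transition state lies at 46% of the stretch of the path in which the bonds change. How high does the path reach there? The climb comes out as a 31.3 kcal/mol barrier above the complex of the two partners, in electronic energy at B3LYP-D3(BJ)/def2-SVP in the gas phase. Beside it stands a 36.9 kcal/mol barrier above the complex of the two partners, in electronic energy at ωB97M-V/def2-TZVP//B3LYP-D3(BJ)/def2-SVP in the gas phase. How far have the bond changes come at that saddle point? Judged by how far the bond changes have come at the transition state, 53% on average (under 40% early, over 60% late), the transition state is central; the per cent of the stretch says where it lies on the way, which is another measure. Do H9-O4 and H3-C7 change together, or one after the other? Along the path H9-O4 and H3-C7 change together. The path has a single stage.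

Beyond the saddle point, with C7 and O4 as the atoms to watch, at 75% of the stretch of the path in which the bonds change, the electronic energy at B3LYP-D3(BJ)/def2-SVP in the gas phase is 20.6 kcal/mol above the complex of the two partners, with H3-C7 at 1.12 Å (bond order 0.80), H9-O4 at 0.98 Å (0.75), H3-C3 at 1.70 Å (0.11), O9-H9 at 1.61 Å (0.12). From the point at 75% of that stretch the energy has 10.1 kcal/mol yet to fall to the minimum at the product end of the path. The calculation gives the step a reaction energy of 10.5 kcal/mol between the minima at the two ends of the path, in electronic energy at B3LYP-D3(BJ)/def2-SVP in the gas phase.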